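`C=[C:3](C(N)=O)[C:6]#[N:7]`

Bond to make, C3-N7, and bond to break, C3-C6, both in `C=[C:3](C(N)=O)[C:6]#[N:7]>>C=[C:3](C(N)=O)[N+:7]#[C-:6]`. Sorted by what happens to the bonds, this step stands with steps that start from one molecule, from two public data sets, recomputed alike, in which likewise a carbon-nitrogen bond forms and a carbon-carbon bond breaks. For the class it counts which bonds change and which of them share an atom, nothing else in the molecule; no member has more than 10 non-hydrogen atoms.

The reactant is an alpha-cyanoacrylamide, a small alkene with two groups on one carbon. That carbon is C3, and it carries no hydrogen. Its three neighbours are the terminal methylene carbon, held by the carbon-carbon double bond, the amide carbonyl carbon, and C6. The amide is a primary one: its carbon bears the carbonyl oxygen and an unsubstituted amino group. C6 is the cyano carbon, with a single bond to C3 and a triple bond to N7. N7 is the terminal atom of the cyano group, and neither C6 nor N7 carries a formal charge in the reactant. C3 is the atom that the two changing bonds share, and C6 and N7 are the two ends of one triple bond. One molecule goes in and one isomer comes out. The product `[C-:6]#[N+:7][C:3](=C)C(N)=O` is the isocyanide: C3 now bears nitrogen where it bore carbon, N7 has a formal plus charge and two neighbours, C3 and C6, and C6 is a terminal carbon with a formal minus charge.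

The geometries come from B3LYP-D3(BJ)/def2-SVP; the barriers, electronic energies in the gas phase, count from the minimum at the reactant end of the path. This step's barrier reads 56.4 kcal/mol at M06-2X/def2-TZVP and 55.9 kcal/mol at ωB97M-V/def2-TZVP, a move by -0.5 kcal/mol. The 297 steps of its class computed alike show -0.6 kcal/mol in the median for that change, eight of ten between -1.4 kcal/mol and +2.3 kcal/mol: this step lies inside that span. Here the allowance outweighs the class's median move, -0.6 kcal/mol; for a next step computed alike expect the barrier at ωB97M-V/def2-TZVP within 2.9 kcal/mol of its barrier at M06-2X/def2-TZVP plus the class's median: of the steps counted, eight of ten or more bear that out. If nothing is added, this step's barrier at M06-2X/def2-TZVP is 0.5 kcal/mol off the one at ωB97M-V/def2-TZVP; with the median added the sum reads 55.8 kcal/mol and misses by 0.1 kcal/mol: within the allowance. This step is one of the 297 steps counted.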